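`C/[N:1]=[C:3](C)/[CH:7]=[C:5](/C)[O:8][C:9](=O)c1ccoc1>>C[N:1](/[C:3](C)=[CH:7]\[C:5](C)=[O:8])[C:9](=O)c1ccoc1`

`C/[N:1]=[C:3](C)/[CH:7]=[C:5](/C)[O:8][C:9](=O)CC#N>>C[N:1](/[C:3](C)=[CH:7]\[C:5](C)=[O:8])[C:9](=O)CC#N`

Taken from left to right as drawn, each of the two reactions is a 1,5-shift of an acyl group from oxygen to nitrogen.

The 3-furyl member and the cyanomethyl member differ in one group, the one on C9: in the 3-furyl member it is a 3-furyl ring, bonded to C9 through a ring carbon, and in the cyanomethyl member it is a methylene carbon bearing a cyano group. The left-hand side of each reaction is an open-chain enol ester that also contains an imine. C9 is the ester carbonyl carbon, and O8 links it to C5. The chain reads O8, C5, C7, C3, N1, with C7-C5 and N1-C3 drawn as double bonds; N1, C3 and C5 each carry a methyl group. The right-hand side of each reaction is a ketone and an amide in one chain: C5 is the ketone carbon with O8 as its oxygen, and N1 is the amide nitrogen, bonded to its methyl group, C3 and C9. Across both reactions N1-C9 forms and O8-C9 breaks. C3-C7 rises to a double bond, and C5-O8 rises to a double bond. N1-C3 drops to a single bond, and C7-C5 drops to a single bond. The changed group sits on C9 on both sides, so it stands directly on an atom whose bonds change. On the left-hand side C9 separates it from O8, and on the right-hand side C9 separates it from N1.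

Lower means further towards the negative; at 1.0 kcal/mol or less apart, two reaction energies are too close to call; the reaction energies compared are electronic ones, for the gas phase; at neither level is a structure relaxed again: reactants and products stand as optimised at B3LYP-D3(BJ)/def2-SVP; either member's reaction energy is a difference between the reactant and the product, each at its lowest located minimum: right-hand side less left-hand side.

The reaction energies at B3LYP/def2-SVP are -8.5 kcal/mol (the 3-furyl member) and -11.8 kcal/mol (the cyanomethyl member): a difference of 3.3 kcal/mol, and the cyanomethyl member lies lower.

Taken at B3LYP-D3(BJ)/def2-SVP, the reaction energy is -10.4 kcal/mol in the 3-furyl member's case and -13.5 kcal/mol in the cyanomethyl member's; the cyanomethyl member's reaction energy is the lower of the two, by 3.1 kcal/mol.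

The difference, the cyanomethyl member's reaction energy less the 3-furyl member's, is what a formal exchange would cost or give: the cyanomethyl member's reaction forwards together with the 3-furyl member's backwards.

The shifts from B3LYP/def2-SVP to B3LYP-D3(BJ)/def2-SVP are -1.9 kcal/mol (the 3-furyl member) and -1.7 kcal/mol (the cyanomethyl member): the difference goes from -3.3 kcal/mol to -3.1 kcal/mol, a change of 0.2 kcal/mol.

For this class the count runs over 171 pairs, which draw on 150 reactions: the median shift of a reaction energy is 2.9 kcal/mol in size, the median change of a difference 0.6 kcal/mol; eight in ten differences change by 2.2 kcal/mol or less; ranking is possible at B3LYP/def2-SVP for 112 pairs: at B3LYP-D3(BJ)/def2-SVP the ranking comes out the same in 101, opposite in none, too close to call in 11; this pair was itself counted for the class.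

If a pair is a new one of this class, carry the difference at B3LYP/def2-SVP over unchanged; eight times out of ten the difference at B3LYP-D3(BJ)/def2-SVP lies within 2.2 kcal/mol of that; the ranking is kept in 101 of 112 ranked pairs; a difference changes by 0.6 kcal/mol in the median, a reaction energy on its own shifts by 2.9 kcal/mol: at least twice as much; the 2.2 kcal/mol reflects how the differences scatter, not how accurate either level is.

For this pair the rule is off by 0.2 kcal/mol, a miss within the 2.2 kcal/mol that covers eight pairs in ten; the ranking is the same both times: the cyanomethyl member lies lower at B3LYP/def2-SVP and at B3LYP-D3(BJ)/def2-SVP.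

How often such an estimate holds was counted on some computed cases of the class; for further cases it may hold less often.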